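In `C1COC([C:5]#[N+:2][S-:1])O1.FC(F)(F)[N:8]=[CH2:7]>>FC(F)(F)[N:8]1[S:1][N:2]=[C:5](C2OCCO2)[CH2:7]1` I have to make two bonds: C5-C7 and S1-N8. Nothing is drawn as breaking outright. C7-N8 drops to a single bond. C5-N2 is drawn triple on the left and double on the right. I sort the atoms next. S1 carries the formal minus charge and N2 the formal plus. C5 bears the ring with two oxygens, C7 is the methylene end, and N8 bears the trifluoromethyl group. The product is drawn with a new five-membered ring made of S1, N2, C5, C7 and N8. As drawn, from left to right, this step is a 1,3-dipolar cycloaddition of a nitrile sulfide to an imine. This way round is one of two ways in which these two partners could add; calculation alone does not settle which way such partners take in an experiment.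

Now I fix the structures. The saddle point and the minima on both sides were optimised at B3LYP-D3(BJ)/def2-SVP, and every other level I use is a single-point energy on those structures. Two questions stay open. How high is the barrier at each level? How far does each level stand from the geometry's own? Here the level is B3LYP-D3(BJ)/def2-SVP in the gas phase, energies are told in electronic energy and a barrier is measured from the separated molecules, save where something else is named. I begin with a barrier that comes to 2.3 kcal/mol in electronic energy above the separated molecules at B3LYP-D3(BJ)/def2-SVP in the gas phase.

Now the other levels, one at a time, each written down before I go on. The calculation gives a barrier that comes to 3.4 kcal/mol in electronic energy above the separated molecules at B3LYP-D3(BJ)/6-31G(d)//B3LYP-D3(BJ)/def2-SVP in the gas phase. I turn to the next name on my list and note a barrier that comes to 10.0 kcal/mol in electronic energy above the separated molecules at M06-2X/def2-TZVP//B3LYP-D3(BJ)/def2-SVP in the gas phase. One level remains. I record a barrier that comes to 8.7 kcal/mol in electronic energy above the separated molecules at ωB97M-V/def2-TZVP//B3LYP-D3(BJ)/def2-SVP in the gas phase.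

Now the other end of the step, with the product set against the starting molecules. I keep the same four levels in the same order. I begin with a reaction energy that comes to -36.2 kcal/mol in electronic energy between the separate, relaxed molecules of the two sides at B3LYP-D3(BJ)/def2-SVP in the gas phase. Then comes a reaction energy that comes to -35.4 kcal/mol in electronic energy between the separate, relaxed molecules of the two sides at B3LYP-D3(BJ)/6-31G(d)//B3LYP-D3(BJ)/def2-SVP in the gas phase. Next I note a reaction energy that comes to -39.1 kcal/mol in electronic energy between the separate, relaxed molecules of the two sides at M06-2X/def2-TZVP//B3LYP-D3(BJ)/def2-SVP in the gas phase. Last I write down a reaction energy that comes to -44.1 kcal/mol in electronic energy between the separate, relaxed molecules of the two sides at ωB97M-V/def2-TZVP//B3LYP-D3(BJ)/def2-SVP in the gas phase.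

Back to the barrier and the second question. How far from the geometry's own level does each of these two stand? I take them in the order I used above. Set against B3LYP-D3(BJ)/def2-SVP, M06-2X/def2-TZVP//B3LYP-D3(BJ)/def2-SVP raises the barrier, counted from the separated molecules, by 7.7 kcal/mol; both barriers are in electronic energy in the gas phase. Set against B3LYP-D3(BJ)/def2-SVP, ωB97M-V/def2-TZVP//B3LYP-D3(BJ)/def2-SVP raises the barrier, counted from the separated molecules, by 6.4 kcal/mol; both barriers are in electronic energy in the gas phase.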